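`O=[C:5]=[CH:3]Cl.C1COC(C[CH:8]=[O:2])O1>>O=[C:5]1[C@H:3](Cl)[C@H:8](CC2OCCO2)[O:2]1`

`O=[C:5]=[CH:3]F.C1COC(C[CH:8]=[O:2])O1>>O=[C:5]1[C@@H:3](F)[C@@H:8](CC2OCCO2)[O:2]1`

Taken from left to right as drawn, the one reaction is a [2+2] cycloaddition of a ketene with a carbonyl compound to a beta-lactone and so is the other.

Same in the chloro member and the fluoro member: the aldehyde partner, with C8 double-bonded to O2 and a methylene linking C8 to a five-membered ring that holds two oxygens. Left-hand side of each reaction: that aldehyde plus a separate ketene, where C3 is double-bonded to C5, C5 carries the terminal oxygen, and C3 carries one hydrogen and a halogen. Right-hand side of each: a single molecule with a new four-membered ring made of C3, C5, O2 and C8. Two bonds form, and they are the same two in both members: C3-C8 and C5-O2. What is gone is the double bond in two places: C3-C5 drops to a single bond, and so does C8-O2. The one changed group is the halogen: chlorine in the chloro member, fluorine in the fluoro member. On the left-hand side it sits directly on C3, an atom whose bonds change, and that atom is bonded to C5. On the right-hand side it is again on C3, now a ring carbon bonded to both C5 and C8.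

Only the level changes; the reaction energies stay electronic and in the gas phase; the structures of reactants and products were optimised once, at B3LYP-D3(BJ)/def2-SVP, and both levels use them; two reaction energies within 1.0 kcal/mol of each other are too close to call; otherwise the more negative one is named as the lower; one definition serves both members: right-hand side less left-hand side, taken between the separate, relaxed molecules of the two sides.

The chloro member has a reaction energy of -38.9 kcal/mol at B3LYP-D3(BJ)/def2-SVP, the fluoro member one of -46.0 kcal/mol; the two differ by 7.1 kcal/mol, with the fluoro member the lower.

At B3LYP-D3(BJ)/def2-TZVP the reaction energy of the chloro member is -32.1 kcal/mol and that of the fluoro member -38.7 kcal/mol: a difference of 6.6 kcal/mol, and the fluoro member lies lower.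

The fluoro member's reaction energy less the chloro member's equals the energy of an exchange on paper, in which the fluoro member's reaction runs forwards and the chloro member's backwards.

The chloro member's reaction energy shifts by +6.8 kcal/mol between B3LYP-D3(BJ)/def2-SVP and B3LYP-D3(BJ)/def2-TZVP; the fluoro member's shifts by +7.3 kcal/mol: the difference goes from -7.1 kcal/mol to -6.6 kcal/mol, a change of 0.5 kcal/mol.

From 357 reactions of this class 461 pairs were formed and counted: signs aside, the median is 6.2 kcal/mol for a reaction energy's shift and 0.4 kcal/mol for a difference's change, and 1.1 kcal/mol bounds the change in eight pairs out of ten; a lower member can be named at B3LYP-D3(BJ)/def2-SVP in 393 pairs: at B3LYP-D3(BJ)/def2-TZVP the same member is lower in 382, the other in none, and the call is too close in 11; this pair is part of that count.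

If the pair is a new one of this class, estimate the difference at B3LYP-D3(BJ)/def2-TZVP by the one at B3LYP-D3(BJ)/def2-SVP; eight times out of ten the two lie within 1.1 kcal/mol; of the 393 ranked pairs the ranking survives in 382; one reaction energy alone shifts by 6.2 kcal/mol in the median, at least double the 0.4 kcal/mol of a difference; agreement between the two settings is counted; the accuracy of either level is a separate matter.

This pair: a change of 0.5 kcal/mol in the difference, within the 1.1 kcal/mol that covers eight pairs in ten; and the fluoro member keeps the lower reaction energy from B3LYP-D3(BJ)/def2-SVP to B3LYP-D3(BJ)/def2-TZVP.

How often such an estimate holds was counted on some computed cases of the class; for further cases it may hold less often.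

On the same geometries the more reliable ωB97M-V/def2-TZVP gives reaction energies of -38.4 kcal/mol for the chloro member and -45.8 kcal/mol for the fluoro member.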